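At the reactant end of the path stands `C[C:6](C)([N:1]=[O:2])[C:5](=O)O`, with every bond still as drawn. The carbon C6 carries four substituents: two methyl groups, the nitroso nitrogen N1 and the carboxyl carbon C5. N1 is joined to C6 by a single bond and to O2 by a double bond, and it has no link to C5. The product is `C[C:6](C)=[N+:1]([O-:2])[C:5](=O)O`. There the carboxyl group sits on nitrogen, C6 keeps only its two methyl groups and N1, and formal charges appear: plus on N1, minus on O2. Reading one structure against the other gives the list of changes. C5-N1 forms. C6-C5 breaks. C6-N1 rises to a double bond, and N1-O2 drops to a single bond. The carboxyl group thus moves from a carbon to the neighbouring nitrogen, and the three atoms C6, C5 and N1 make up the ring of three reacting atoms at the transition state.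

The structures leave several things open. How high is the energy at the top of the path? Where in the course of the bond changes does the transition state lie? Does the migrating carbon let go of C6 and take hold of N1 in one stage or in two, and how do the two bonds stand at the top?

Two conventions are needed for what follows. For the energies, the level is B3LYP-D3(BJ)/def2-SVP in the gas phase and the energies are given in electronic energy, unless something else is named; a barrier is counted from the minimum at the reactant end of the path. For the bonds, bond orders are Wiberg bond orders in the IAO basis.

The place to look is the migrating carbon C5 and its distances to the atom it leaves and to the atom it goes to. Near the start, at 1% of the stretch of the path in which the bonds change the electronic energy at B3LYP-D3(BJ)/def2-SVP in the gas phase is 11.6 kcal/mol above the minimum at the reactant end of the path, with C5-N1 at 2.15 Å (bond order 0.05), C6-C5 at 1.60 Å (0.86).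

The same two distances and bond orders are the ones to watch further on, now at the top of the energy profile. As to its location, the transition state lies at 53% of the stretch of the path in which the bonds change. In the optimised path, at 53% of the stretch of the path in which the bonds change the electronic energy at B3LYP-D3(BJ)/def2-SVP in the gas phase is 38.3 kcal/mol above the minimum at the reactant end of the path, with C5-N1 at 1.75 Å (bond order 0.50), C6-C5 at 1.94 Å (0.39).

The two bond orders at this point bear on the question of how the bonds stand relative to each other, and the computed answer is that at the transition state, C6-C5 and C5-N1 are about equally far along. The midpoints of the two changes can be located as well: C6-C5 is half changed at 47% of the stretch of the path in which the bonds change, and C5-N1 is half changed at 48% of that stretch. On the number of stages, along the path the bonds change in one stage. On the character of the saddle point, judged by how far the bond changes have come, the transition state is central.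

What remains is the height of the climb. The calculation gives a barrier in electronic energy above the minimum at the reactant end of the path at B3LYP-D3(BJ)/def2-SVP in the gas phase that comes to 38.3 kcal/mol. A single-point energy on the same geometries yields a barrier in electronic energy above the minimum at the reactant end of the path at ωB97M-V/def2-TZVP//B3LYP-D3(BJ)/def2-SVP in the gas phase that comes to 42.8 kcal/mol.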